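Take nothing on trust, and begin with what the drawing itself allows. In `CCC/[C:1](C)=[S+:7]/[O-:8]`, C1 carries a methyl group and a propyl group and is double-bonded to S7, and S7 in turn carries O8; the formal plus charge stands on S7 and the formal minus charge on O8. In `[CH2:2]=[CH:3]C(=O)OC`, C3 carries the ester group and one hydrogen, and C2 is the methylene end of the double bond.

As drawn, the step reads `CCC/[C:1](C)=[S+:7]/[O-:8].COC(=O)[CH:3]=[CH2:2]>>CCC[C@@:1]1(C)[S:7][O:8][CH2:2][C@@H:3]1C(=O)OC`. As drawn, from left to right, this step is a 1,3-dipolar cycloaddition of a sulfine (a thiocarbonyl oxide) to an alkene.

Which atoms does the drawing pair up? C1 meets C3, the carbon bearing the ester group, and O8 meets C2, the methylene end. So two bonds form, C1-C3 and O8-C2. C1-S7 drops to a single bond, and C3-C2 drops to a single bond. The five atoms C1, S7, O8, C2 and C3 close a ring, and the formal charges on S7 and O8 are gone from the drawing. The methyl and propyl groups stay on C1, the ester group stays on C3, and the two ring carbons are now neighbours.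

Ahead of any figure, fix the terms: what follows is electronic energy at B3LYP-D3(BJ)/def2-SVP in the gas phase wherever nothing else is named, with each barrier counted from the complex of the two partners. Bond orders are Wiberg bond orders in the IAO basis and charges are IAO charges. The transition state in the calculation has its reacting atoms in a ring of five atoms, and it is exo, with the ester carbonyl group s-trans to the C3-C2 double bond.

Does anything interrupt the way from one end to the other? The path runs in one stage. And where on that path does the transition state sit? The transition state lies at 47% of the stretch of the path in which the bonds change, and judged by how far the bond changes have come, the transition state is early. How high is that saddle point? The calculation gives a barrier in electronic energy above the complex of the two partners at B3LYP-D3(BJ)/def2-SVP in the gas phase that comes to 17.0 kcal/mol. Beside it stands a barrier in electronic energy above the complex of the two partners at ωB97M-V/def2-TZVP//B3LYP-D3(BJ)/def2-SVP in the gas phase that comes to 25.4 kcal/mol.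

What separates C1 from C3, and O8 from C2, at the next point worth checking? At 51% of the stretch of the path in which the bonds change the electronic energy at B3LYP-D3(BJ)/def2-SVP in the gas phase is 16.8 kcal/mol above the complex of the two partners, with C1-C3 at 2.36 Å (bond order 0.35), O8-C2 at 1.91 Å (0.51).

Stay with the same two pairs of atoms. What do C1-C3 and O8-C2 come to at the close of the stretch in which the bonds change? At 100% of that stretch the energy is -16.4 kcal/mol, with C1-C3 at 1.77 Å (bond order 0.87), O8-C2 at 1.44 Å (0.95).

Careful here: the point at 100% of that stretch is not the path's end: its energy stands 10.3 kcal/mol above the minimum at the product end of the path. The step carries a reaction energy in electronic energy between the minima at the two ends of the path at B3LYP-D3(BJ)/def2-SVP in the gas phase that comes to -26.7 kcal/mol. Oxidised sulfur needs a larger basis than def2-SVP. With the geometries unchanged, a better level, ωB97M-V/def2-TZVP, gives this step a reaction energy of -22.5 kcal/mol.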